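Study notes: one cycloaddition, four ylides, one group changed.

Start with the groups on the reacting atoms. Take the vinyl member as drawn: `C=C/[CH:7]=[N+:6](/C)[CH2-:5].CO[CH:2]=[CH2:4]>>C=C[C@@H:7]1[N:6](C)[CH2:5][C@@H:2](OC)[CH2:4]1`. C7 carries the vinyl group. C5 is a bare methylene end. N6 sits between them with a methyl group, formally positive, and C5 bears the formal negative charge. The other partner, `[CH2:4]=[CH:2]OC`, is the same in all four members: C2 carries the methoxy group and C4 is a methylene end.

Two bonds form, C7-C4 and C5-C2, and the product is a ring of five atoms containing N6.

Only the group on C7 varies, and it stands directly on a reacting atom. The acetyl ylide is `[CH2-:5]/[N+:6](C)=[CH:7]\[C:1](C)=O`, the methyl ylide is `[CH2-:5]/[N+:6](C)=[CH:7]\C` and the hydrogen ylide is `[CH2:7]=[N+:6]([CH2-:5])C`. Grouping them as drawn: in the vinyl and acetyl members a carbon with a double bond is attached to C7, and in the acetyl member that carbon is C1, the carbonyl carbon. The methyl member has a saturated carbon there. The hydrogen member has no carbon group on C7 at all, which gives it two methylene ends.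

The forecaster reasoned that the filled orbital of the methoxy partner would meet the empty orbital of the ylide. Anything pulling that empty orbital down should ease the reaction, and anything pushing it up or getting in the way at C7 should hinder it. The acetyl group should draw electron density off C7, and it should give the lowest barrier. The hydrogen member should come next, with no donor on C7 and nothing in the way of the approach. The vinyl group should act as a mild acceptor and should also stabilise the ylide itself, and the forecaster judged that the two effects would roughly cancel, leaving the vinyl member just above the hydrogen member. The methyl group would be a pure donor pushing the empty orbital up, and it should give the highest barrier of the four.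

Convention for all that comes next: unless something else is named, barriers are counted from the separated molecules and given in electronic energy, in the gas phase, at ωB97M-V/def2-TZVP//B3LYP-D3(BJ)/def2-SVP.

Now the order of the four barriers. The blind forecast that the barriers would rise in the order the acetyl member, the hydrogen member, the vinyl member and the methyl member does not hold: in rising order of the barrier in electronic energy above the separated molecules at ωB97M-V/def2-TZVP//B3LYP-D3(BJ)/def2-SVP in the gas phase: the hydrogen member, 2.8 kcal/mol; the methyl member, 5.5 kcal/mol, and the vinyl member, 5.5 kcal/mol, about the same; the acetyl member, 10.2 kcal/mol. The whole series spans a range of 7.4 kcal/mol between the lowest and the highest value of the barrier in electronic energy above the separated molecules at ωB97M-V/def2-TZVP//B3LYP-D3(BJ)/def2-SVP in the gas phase in the series.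

Next quantity: the reaction energy. In rising order of the reaction energy in electronic energy between the separate, relaxed molecules of the two sides at ωB97M-V/def2-TZVP//B3LYP-D3(BJ)/def2-SVP in the gas phase: the hydrogen member, -70.2 kcal/mol; the methyl member, -68.1 kcal/mol; the vinyl member, -65.0 kcal/mol; the acetyl member, -51.6 kcal/mol.

Does the reaction energy go along with the barrier here?

Among the four members, in every pair that differs in both, the lower barrier in electronic energy above the separated molecules at ωB97M-V/def2-TZVP//B3LYP-D3(BJ)/def2-SVP in the gas phase goes with the lower reaction energy between the separate, relaxed molecules of the two sides.

On to the two forming bonds. The bond orders are of Wiberg's kind, in the IAO basis, at B3LYP-D3(BJ)/def2-SVP. The transition state is early in all four members.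

Start with the hydrogen member: C7-C4 has made 26% of its change in bond order at the transition state of the hydrogen member, and C5-C2 has made 24% of its change in bond order. C7-C4 and C5-C2 are about equally far along at the transition state of the hydrogen member. For the methyl ylide, C7-C4 has made 28% of its change in bond order at the transition state of the methyl member, and C5-C2 has made 27% of its change in bond order. C7-C4 and C5-C2 are about equally far along at the transition state of the methyl member. The vinyl ylide has its own pair: C7-C4 has made 26% of its change in bond order at the transition state of the vinyl member, and C5-C2 has made 32% of its change in bond order. The acetyl ylide has one as well: C7-C4 has made 27% of its change in bond order at the transition state of the acetyl member, and C5-C2 has made 38% of its change in bond order.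

And how evenly do the two bonds change? In rising order of the synchronicity at the transition state: the acetyl member, 0.83; the vinyl member, 0.90; the hydrogen member, 0.97, and the methyl member, 0.98, about the same.

Does the share of its change that C5-C2 has made go along with the barrier?

Among the four members, in every pair that differs in both, the lower barrier in electronic energy above the separated molecules at ωB97M-V/def2-TZVP//B3LYP-D3(BJ)/def2-SVP in the gas phase goes with the smaller share of its change in bond order that C5-C2 has made at the transition state; in one further pair the barrier differs though that share does not.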